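Look at the bonds that have to be made in `C=C[N:7]=[N+:4]=[N-:2].O=[N+]([O-])c1cccc([C:6]#[CH:5])c1>>C=C[n:7]1[n:4][n:2][cH:5][c:6]1-c1cccc([N+](=O)[O-])c1`: N7-C6 and N2-C5. As drawn, from left to right, this step is a 1,3-dipolar cycloaddition of an azide to an alkyne.

Which bonds have to break? In the drawing, none outright: the triple bond between C6 and C5 stays a bond between those two atoms, now inside a ring. You can read the rest straight off the structures. The chain N7, N4, N2 closes onto the carbons C6 and C5, and the product has a five-membered ring made of N7, N4, N2, C5 and C6. The vinyl group stays on N7, the aryl ring with its nitro group stays on C6, and C5 keeps its hydrogen.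

Where was the saddle point found? The saddle point and the minima on both sides were optimised at B3LYP-D3(BJ)/def2-SVP, and every other level is a single point on those geometries. That leaves you two questions. What does each other level do to the barrier, and what barrier does each level give? Keep the convention in mind: the level is B3LYP-D3(BJ)/def2-SVP in the gas phase, the energies are given in electronic energy and a barrier is counted from the separated molecules, unless something else is named.

Go through the levels by name, and within a name by basis set. Going from B3LYP-D3(BJ)/def2-SVP to B3LYP/6-31G(d)//B3LYP-D3(BJ)/def2-SVP, in electronic energy in the gas phase, raises the barrier, counted from the separated molecules, by 5.2 kcal/mol. With the second basis set under that name, going from B3LYP-D3(BJ)/def2-SVP to B3LYP/def2-SVP//B3LYP-D3(BJ)/def2-SVP, in electronic energy in the gas phase, raises the barrier, counted from the separated molecules, by 6.5 kcal/mol. Now the next name on your list: going from B3LYP-D3(BJ)/def2-SVP to M06-2X/6-31G(d)//B3LYP-D3(BJ)/def2-SVP, in electronic energy in the gas phase, raises the barrier, counted from the separated molecules, by 4.5 kcal/mol. The last name comes with two basis sets, taken in turn: going from B3LYP-D3(BJ)/def2-SVP to ωB97X-D/6-311+G(d,p)//B3LYP-D3(BJ)/def2-SVP, in electronic energy in the gas phase, raises the barrier, counted from the separated molecules, by 5.9 kcal/mol, and going from B3LYP-D3(BJ)/def2-SVP to ωB97X-D/def2-TZVP//B3LYP-D3(BJ)/def2-SVP, in electronic energy in the gas phase, raises the barrier, counted from the separated molecules, by 8.3 kcal/mol.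

Those are the shifts. Now for the barriers themselves, in the same order of levels, with the geometry's own level at the head. With the saddle point and the minima on both sides kept as optimised at B3LYP-D3(BJ)/def2-SVP, the barrier in electronic energy above the separated molecules in the gas phase comes to 13.4 kcal/mol at B3LYP-D3(BJ)/def2-SVP, 18.6 kcal/mol at B3LYP/6-31G(d), 19.9 kcal/mol at B3LYP/def2-SVP, 17.9 kcal/mol at M06-2X/6-31G(d), 19.3 kcal/mol at ωB97X-D/6-311+G(d,p) and 21.7 kcal/mol at ωB97X-D/def2-TZVP.

What about the two ends of the step? In the calculation, the geometry's own level gives a -69.9 kcal/mol reaction energy at B3LYP-D3(BJ)/def2-SVP in the gas phase, in electronic energy, between the separate, relaxed molecules of the two sides. Next comes a -65.3 kcal/mol reaction energy at B3LYP/6-31G(d)//B3LYP-D3(BJ)/def2-SVP in the gas phase, in electronic energy, between the separate, relaxed molecules of the two sides. The second basis set under that name gives a -63.1 kcal/mol reaction energy at B3LYP/def2-SVP//B3LYP-D3(BJ)/def2-SVP in the gas phase, in electronic energy, between the separate, relaxed molecules of the two sides. The next name brings a -75.4 kcal/mol reaction energy at M06-2X/6-31G(d)//B3LYP-D3(BJ)/def2-SVP in the gas phase, in electronic energy, between the separate, relaxed molecules of the two sides. For the last name you have a -71.3 kcal/mol reaction energy at ωB97X-D/6-311+G(d,p)//B3LYP-D3(BJ)/def2-SVP in the gas phase, in electronic energy, between the separate, relaxed molecules of the two sides. Its second basis set completes the list with a -69.3 kcal/mol reaction energy at ωB97X-D/def2-TZVP//B3LYP-D3(BJ)/def2-SVP in the gas phase, in electronic energy, between the separate, relaxed molecules of the two sides.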